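The reaction as drawn is `CO[C:8](=[O:6])[N-:4][N+:5]#[C:7]c1cccc(F)c1>>CO[c:8]1[o:6][c:7](-c2cccc(F)c2)[n:5][n:4]1`. What do the structures settle by themselves? C7 carries the fluorophenyl ring and is triply bonded to N5, which bears the formal positive charge. N4, joined to N5, bears the formal negative charge and holds C8. C8 carries the methoxy group and the carbonyl oxygen O6. As drawn, from left to right, this step is a ring closure of an N-acyl nitrile imine to a 1,3,4-oxadiazole. The ring closes through the carbonyl oxygen of the alkoxycarbonyl group on nitrogen, not through that group's alkoxy oxygen. The product has a five-membered ring of two carbons, two nitrogens and one oxygen. The drawing asks for one new bond, C7-O6, and no bond breaks.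

What remains open? How far has the new bond come at the saddle point, what happens to the bonds around it, does charge shift between its two ends, and does the path stop anywhere on the way?

Start with the distance. The optimised saddle point has C7-O6 at 2.18 Å at the transition state, set against C7-O6 at 1.38 Å at the product end of the path. A distance by itself leaves the extent of bonding open, and a second measure is needed. Charges are IAO charges and bond orders are Wiberg bond orders in the IAO basis, at B3LYP-D3(BJ)/def2-SVP. The calculation assigns C7-O6 with a bond order of 0.25 at the transition state. C7-O6 has made 22% of its change in bond order. The transition state is early.

And the neighbouring bonds of the forming ring? At the saddle point the calculation has N4-C8 with a bond order of 1.21 at the transition state, C7-N5 with a bond order of 2.15 and C8-O6 with a bond order of 1.52.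

What of the charge on the two atoms being joined? The carbon end starts as C7 with a charge of 0.09 e at the reactant end of the path and reaches C7 with a charge of 0.21 e at the transition state. The oxygen end starts as O6 with a charge of -0.51 e at the reactant end of the path and reaches O6 with a charge of -0.49 e at the transition state.

Is there a stop along the way? The path has a single stage.

How high is the climb, and where does it end? The level is ωB97M-V/def2-TZVP//B3LYP-D3(BJ)/def2-SVP in the gas phase, the energies are given in electronic energy and a barrier is counted from the reactant at its lowest located minimum, unless something else is named. The climb comes out as a barrier of 9.4 kcal/mol at ωB97M-V/def2-TZVP//B3LYP-D3(BJ)/def2-SVP in the gas phase, in electronic energy, above the reactant at its lowest located minimum. The step closes with a -31.4 kcal/mol reaction energy at ωB97M-V/def2-TZVP//B3LYP-D3(BJ)/def2-SVP in the gas phase, in electronic energy, between the reactant and the product, each at its lowest located minimum.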